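Student: How does the spiro epoxide `O=C1CC2(CO2)C1` get to `[CH-]=[O+]C1CC(=O)C1`, and where along the way do the bonds give?

Let us read the drawn structures. In `O=C1C[C:4]2(C1)[O:2][CH2:3]2` the spiro carbon C4 belongs to two rings. One is the four-membered ring that carries the ketone on the carbon opposite C4. The other is the three-membered ring made of C4, O2 and C3. C3 is a methylene carbon, and H3 is one of its two hydrogens. C4 itself bears no hydrogen: its four neighbours are two ring methylenes, O2 and C3.

In `O=C1C[CH:4]([O+:2]=[CH-:3])C1` the four-membered ring and its ketone are untouched. C4-C3 breaks, C3-H3 breaks, and C4-H3 forms. C3 then hangs on O2 alone, with one hydrogen left, and is drawn with a negative formal charge beside a positive one on O2. The reacting atoms C3, C4 and H3 form a ring of three atoms at the transition state.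

What would one expect from the structures alone? A forecaster reasoned that giving up a carbon-carbon bond for a divalent carbon should cost a great deal. It thought that opening the three-membered ring would pay back only part of that cost, and it expected the ketone to matter hardly at all. The forecaster judged the step to be steeply uphill, so it expected a transition state that comes late. The forecaster held that C4-C3 should be the weakest of the bonds and should stretch first. It reasoned that this loosening would create a centre that should then draw H3 across, so that C4-H3 would form only afterwards. From this the forecaster inferred that ring opening and hydrogen transfer would be two stages of the path.

Now we walk the path. Two conventions come beforehand: what follows is electronic energy at B3LYP-D3(BJ)/def2-SVP in the gas phase wherever nothing else is named, with each barrier counted from the minimum at the reactant end of the path, and bond orders are Wiberg bond orders in the IAO basis.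

Look at the three atoms near the start of the stretch, and ask where H3 stands between its two carbons. The calculation gives this answer: 4% into the stretch of the path in which the bonds change, the electronic energy at B3LYP-D3(BJ)/def2-SVP in the gas phase stands at 45.4 kcal/mol above the minimum at the reactant end of the path; C4-H3 is 1.91 Å long (bond order 0.02), C3-H3 is 1.11 Å long (0.91), C4-C3 is 1.73 Å long (0.87).

Next comes the top of the climb. For the saddle point the calculation gives an 81.7 kcal/mol barrier in electronic energy above the minimum at the reactant end of the path at B3LYP-D3(BJ)/def2-SVP in the gas phase. Beside it stands a 79.7 kcal/mol barrier in electronic energy above the minimum at the reactant end of the path at ωB97M-V/def2-TZVP//B3LYP-D3(BJ)/def2-SVP in the gas phase. On the height, the blind forecast of 62.0 kcal/mol for the barrier in electronic energy above the minimum at the reactant end of the path at B3LYP-D3(BJ)/def2-SVP in the gas phase came out 19.7 kcal/mol too low.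

Where on the stretch does that top sit? According to the calculation, the transition state comes at 59% of the stretch of the path in which the bonds change. On its position, the blind forecast that the transition state would be late holds: judged by how far the bond changes have come, the transition state is late.

Do the three bonds go one by one? The halfway marks speak to that: C3-H3 reaches half of its change at 42% of the stretch of the path in which the bonds change, C4-C3 reaches half of its change at 43% of that stretch, and C4-H3 reaches half of its change at 44% of that stretch. On the sequence, the blind forecast that C4-C3 would change before C4-H3 along the path stays open: the calculation does not settle it. On the shape of the path, the forecast that the path would run in two stages does not hold: along the path the bonds change in one stage.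

Finally look at the end of the stretch, and ask which carbon now holds H3 and how C3 stands to C4. There, the calculation says, 100% into the stretch of the path in which the bonds change, the electronic energy at B3LYP-D3(BJ)/def2-SVP in the gas phase stands at 76.2 kcal/mol above the minimum at the reactant end of the path; C4-H3 is 1.11 Å long (bond order 0.89), C3-H3 is 1.98 Å long (0.03), C4-C3 is 2.06 Å long (0.13).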